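As drawn, the reaction `CC(=O)OC[C:2]#[N+:5][N-:3][C:4](C)=[O:1]>>CC(=O)OC[c:2]1[o:1][c:4](C)[n:3][n:5]1` carries an acetoxymethyl group on C2 and a methyl group on C4. The step drawn here, read from left to right, is a ring closure of an N-acyl nitrile imine to a 1,3,4-oxadiazole. The reactant `C[C:4](=[O:1])[N-:3][N+:5]#[C:2]COC(C)=O` is an open chain whose reacting atoms run from C2 through N5 and N3 to C4, with O1 as the oxygen of the carbonyl group on C4. C2 is joined to N5 by a triple bond. N5 bears the formal positive charge, and its neighbour N3 bears the formal negative charge. Neither nitrogen carries a substituent, in the reactant or in the product. C2 has two bonded neighbours: N5 and the methylene carbon of the acetoxymethyl group. That methylene carbon holds the ester oxygen of an acetate, which places the ester oxygen one carbon away from C2. C4 has three bonded neighbours: N3, O1 and the carbon of its methyl group. The acetate group and the methyl group keep all their drawn bonds through the step.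

The product `CC(=O)OC[c:2]1[n:5][n:3][c:4](C)[o:1]1` holds a five-membered ring with two adjacent nitrogens, one oxygen and two carbons. Read around the ring, the atoms are C2, O1, C4, N3 and N5. One new bond is drawn: C2-O1 forms, joining the carbonyl oxygen to the carbon at the far end of the chain. No drawn bond breaks, and the nitrogen-nitrogen link stays in place. Written with localised bonds, the ring shows three further changes. C4-O1 drops to a single bond. N3-C4 rises to a double bond. C2-N5 drops from a triple bond to a double bond. The formal charges on N5 and N3 are gone in the product, which is neutral at every atom. C2 and C4 end as ring carbons, each with its group in place: acetoxymethyl on C2, methyl on C4. One molecule goes in and one molecule comes out, and no atom is lost.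

Counted from the minimum at the reactant end of the path, the energies are electronic, at B3LYP-D3(BJ)/def2-SVP in the gas phase; how far a bond has come is measured by the share made of its change in Wiberg bond order from end to end of the path. 6.2 kcal/mol is the barrier, -33.7 kcal/mol the reaction energy. The saddle point has C2-O1 at 2.33 Å (bond order 0.20). 15%: so far the forming bond has come at the saddle point; over 97 steps of the class, computed alike, the median is 16%, and the middle eight tenths run from 15% to 17%: this step lies at the lower edge of that span, within a point of its end. These steps split at their median reaction energy, -31.8 kcal/mol: the more downhill half has its saddle points at a median of 16%, the other half at 16%: within a point of each other: in this class the two halves do not part; this step is of the more downhill half. Three classes computed alike, in the order of their median reaction energies, each with that median and with the median of how far the bonds have come at its saddle points: a diimide reduction of an alkene, 231 steps: -71.4 kcal/mol, 21%; this step's class, 97 steps: -31.8 kcal/mol, 16%; an electrocyclic ring opening of a cyclobutene, 210 steps: -9.5 kcal/mol, 45%. Eight of ten or more of the steps of this step's class keep within one point of its median; allow for as much on a next step of the class. This step's reaction energy is better taken from ωB97M-V/def2-TZVP, which on the same geometries gives -42.8 kcal/mol. At ωB97M-V/def2-TZVP the median reaction energy for this step's class would be about -41 kcal/mol in place of -31.8 kcal/mol.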